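Follow the step below from the reactants to the product: where does the transition state lie, how high is the barrier, and in what order do the two new bonds change?

The reaction as drawn is `O=C1CC[N+:7](=[CH2:5])[N-:2]1.C[Se][CH:9]=[CH2:6]>>C[Se][C@H:9]1[N:2]2C(=O)CC[N:7]2[CH2:5][CH2:6]1`. On the left stands `[CH2:5]=[N+:7]1CCC(=O)[N-:2]1`, built on a five-membered ring. In it, C5 is a methylene end on N7, and N7 carries the formal positive charge. N2 carries the formal negative charge and sits between N7 and the ring carbonyl group. The alkene `[CH2:6]=[CH:9][Se]C` has two reacting carbons: C9 bears the methylseleno group, and C6 is the methylene end. On the right stands `C[Se][C@@H]1CCN2CCC(=O)N12`, with two five-membered rings.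

Reading the labels across the arrow, two bonds form: C5-C6 and N2-C9. C5-N7 drops to a single bond, and C6-C9 drops to a single bond. The new ring runs through N2, C9, C6, C5 and N7. The methylseleno group stays on C9, and the ring carbonyl group stays on N2. The step drawn here, read from left to right, is a 1,3-dipolar cycloaddition of an azomethine imine to an alkene. The transition state of this path is endo, with the methylseleno group as the reference group.

Now to the path: unless something else is named, an energy here is an electronic energy at B3LYP-D3(BJ)/def2-SVP in the gas phase and a barrier is counted from the complex of the two partners. For the bonds, the bond orders are of Wiberg's kind, in the IAO basis. The atoms to watch are the pairs C5 with C6 and N2 with C9. Once 3% of the stretch of the path in which the bonds change lies behind, the electronic energy at B3LYP-D3(BJ)/def2-SVP in the gas phase has come to 4.9 kcal/mol above the complex of the two partners; C5-C6 measures 2.61 Å (bond order 0.08), N2-C9 measures 2.76 Å (0.05).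

Where does the transition state lie? The transition state comes at 35% of the stretch of the path in which the bonds change. The climb to that point is a barrier of 12.7 kcal/mol at B3LYP-D3(BJ)/def2-SVP in the gas phase, in electronic energy, above the complex of the two partners. Beside it stands a barrier of 17.0 kcal/mol at ωB97M-V/def2-TZVP//B3LYP-D3(BJ)/def2-SVP in the gas phase, in electronic energy, above the complex of the two partners.

How far have the forming bonds come at the transition state? At the transition state the two forming bonds stand, on average, at 34% of their change in bond order; under 40% counts as early and over 60% as late, so it is early; the per cent of the stretch measures something else, the place on the way.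

Do C5-C6 and N2-C9 change together or one after the other? Along the path N2-C9 lags behind C5-C6. C5-C6 reaches half of its change at 37% of the stretch of the path in which the bonds change, and N2-C9 reaches half of its change at 66% of that stretch. Along the path the bonds change in one stage.

The next place to look at holds the same two bonds, C5-C6 and N2-C9. Once 76% of the stretch of the path in which the bonds change lies behind, the electronic energy at B3LYP-D3(BJ)/def2-SVP in the gas phase has come to 5.3 kcal/mol below the complex of the two partners; C5-C6 measures 1.58 Å (bond order 0.93), N2-C9 measures 1.99 Å (0.62). From the point at 76% of that stretch the energy has 28.5 kcal/mol yet to fall to the minimum at the product end of the path. The step as a whole has a -33.8 kcal/mol reaction energy at B3LYP-D3(BJ)/def2-SVP in the gas phase, in electronic energy, between the minima at the two ends of the path.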